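`C[CH:7]=[C:2]=O.FC(F)[CH:9]=[O:8]>>C[C@@H:7]1[C:2](=O)[O:8][C@@H:9]1C(F)F`

`C[CH:7]=[C:2]=O.Fc1cc(F)cc([CH:9]=[O:8])c1>>C[C@H:7]1[C:2](=O)[O:8][C@H:9]1c1cc(F)cc(F)c1`

The pair shown is made of two reactions of a single class: from left to right as drawn, a [2+2] cycloaddition of a ketene with a carbonyl compound to a beta-lactone each time.

One group separates the two reactions: C9 bears a difluoromethyl group in the difluoromethyl member and a 3,5-difluorophenyl ring in the 3,5-difluorophenyl member. The left-hand side of each reaction holds two separate molecules. One is the ketene, with a methyl group on C7 and C2 as its central carbon. The other is an aldehyde whose carbonyl group consists of C9 and O8. The right-hand side of each reaction holds a single molecule, a beta-lactone with a four-membered ring of C7, C2, O8 and C9. Two bonds are present on the right-hand side that are absent on the left-hand side: the new bond C7-C9 joins the two carbon partners, and the new bond C2-O8 joins the central ketene carbon to the aldehyde oxygen. C7-C2 drops to a single bond. C9-O8 also drops to a single bond. The changed group sits directly on C9, an atom whose bonds change, on both sides: on the carbonyl carbon of the aldehyde on the left-hand side, and on the ring carbon between O8 and C7 on the right-hand side.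

The same structures, those optimised in the gas phase, are used in both media; lower means more negative or less positive, and a lower member is named only where the two differ by more than 1.0 kcal/mol; both reaction energies are defined alike: the difference between the separate, relaxed molecules of the two sides, with the left-hand side subtracted; the reaction energies compared are electronic ones, from the single level B3LYP-D3(BJ)/def2-SVP. Taken in the gas phase, the reaction energy is -39.1 kcal/mol in the difluoromethyl member's case and -30.7 kcal/mol in the 3,5-difluorophenyl member's; the difluoromethyl member's reaction energy is the lower of the two, by 8.4 kcal/mol. The difluoromethyl member has a reaction energy of -39.7 kcal/mol in a conductor-like polarizable continuum model of toluene, the 3,5-difluorophenyl member one of -31.0 kcal/mol; the difluoromethyl member's reaction energy is the lower of the two, by 8.7 kcal/mol. On paper, the 3,5-difluorophenyl member's reaction forwards and the difluoromethyl member's backwards add up to an exchange, whose energy is the 3,5-difluorophenyl member's reaction energy less the difluoromethyl member's. The step from the gas phase to the conductor-like model of toluene changes the reaction energy of the difluoromethyl member by -0.6 kcal/mol and that of the 3,5-difluorophenyl member by -0.3 kcal/mol; with its sign, the difference is +8.4 kcal/mol before and +8.7 kcal/mol after the change, 0.3 kcal/mol apart. From 357 reactions of this class 461 pairs were formed and counted: the median shift of a reaction energy is 0.2 kcal/mol in size, the median change of a difference 0.2 kcal/mol; eight in ten differences change by 0.4 kcal/mol or less; for the 393 pairs that can be ranked in the gas phase, the ranking in the conductor-like model of toluene is the same in 387, reversed in none and too close to call in 6; this pair was itself counted. If a further pair from the class is to be judged, estimate the difference in the conductor-like model of toluene by the one in the gas phase; eight times out of ten the two lie within 0.4 kcal/mol; the lower member stays the lower in 387 of 393 pairs that can be ranked; here the difference is no steadier than a single reaction energy, whose median shift is 0.2 kcal/mol against 0.2 kcal/mol; agreement between the two settings is counted; the accuracy of the continuum model is a separate matter. For this pair the rule is off by 0.3 kcal/mol, a miss within the 0.4 kcal/mol that covers eight pairs in ten; in the gas phase as in the conductor-like model of toluene, the lower reaction energy belongs to the difluoromethyl member.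

How often such an estimate holds was counted on some computed cases of the class; for further cases it may hold less often.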